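`N[C:1]1=[C:5](N)C[C:7](=O)[O:4]1`

Four atoms, C1, O4, C7 and C5, make up the ring at the saddle point in which the bonds of this step change, and the reaction as drawn is `N[C:1]1=[C:5](N)C[C:7](=O)[O:4]1>>N[C:1](=[O:4])[C:5]1(N)C[C:7]1=O`. What changes in this step is this: a carbon-carbon bond forms, a carbon-oxygen bond breaks, a carbon-oxygen single bond becomes a double bond and a carbon-carbon double bond becomes a single bond; the class of this step holds steps that start from one molecule, taken from a public data set and computed anew, that share one pattern of such changes with it. Membership goes by the changing bonds and by which of them share an atom, not by what else the molecule bears; the largest member has 10 non-hydrogen atoms.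

The starting molecule is a five-membered cyclic ester whose ring runs from O4 through C1, C5, a methylene carbon and C7 back to O4. C7 is the ester carbonyl carbon: it bears a doubly bonded oxygen outside the ring and is singly bonded to O4 and to the methylene carbon. O4 is the ring oxygen, joined to C7 on one side and to C1 on the other. C1 and C5 are the two carbons of the ring double bond, and each bears an amino group. C5 is also attached to the methylene carbon, which lies between C5 and C7 in the drawn ring.

In this step a new bond, C7-C5, forms between the two neighbours of the methylene carbon, and C7-O4 breaks. C1-O4 rises to a double bond and C1-C5 drops to a single bond. New in the product is a cyclopropanone ring of C5, C7 and the methylene carbon, with C7 as its ketone carbon. C5 now bears an amino group and a primary amide, whose carbon is C1 and whose carbonyl oxygen is O4.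

One level throughout, B3LYP-D3(BJ)/def2-SVP, geometries and harmonic frequencies included; 298.15 K, an ideal gas at 1 atm; in this class one molecule passes through the saddle point; each barrier is taken from the minimum at the reactant end of the path. A Gibbs free energy of activation adds to the electronic barrier the changes in zero-point energy, thermal enthalpy and, times minus the temperature, entropy. This step's barrier: 40.3 kcal/mol in electronic energy, 38.3 kcal/mol in free energy; the correction is -2.0 kcal/mol. Taken alone the entropy term amounts to -0.1 kcal/mol; with one molecule, translation is kept and rotation nearly so, and what changes is vibration. 79 of this class's steps give a median correction of -1.8 kcal/mol; their middle four fifths span -3.5 kcal/mol to -0.3 kcal/mol; the step told here lies inside that range. With only the electronic barrier of a further step in hand: take off 1.8 kcal/mol, keep 1.7 kcal/mol as margin; at least four of five counted steps lay inside. The rule's answer for this step is 38.5 kcal/mol, the calculated barrier 38.3 kcal/mol; they part by 0.2 kcal/mol: inside the margin.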